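I read the drawing and commit to what it shows. The chloro member is `CS[C:4]1=[C:9](C)[C@:2]2(Cl)[C:6](=O)[O:5][C@H:10]1[CH:3]=[CH:1]2`. C2 carries the chlorine and is bonded to C6, the carbonyl carbon of the bridging lactone. C10 carries the ring oxygen O5. C4 carries the methylthio group, and C9 carries a methyl group. The other member is `CS[C:4]1=[C:9](C)[C@@:2]2(C(F)(F)F)[C:6](=O)[O:5][C@@H:10]1[CH:3]=[CH:1]2`. Its skeleton is the same, with a trifluoromethyl group on C2 in place of the chlorine.

Now the reaction as drawn: `CS[C:4]1=[C:9](C)[C@:2]2(Cl)[C:6](=O)[O:5][C@H:10]1[CH:3]=[CH:1]2>>O=[C:6]=[O:5].CS[c:4]1[cH:10][cH:3][cH:1][c:2](Cl)[c:9]1C`. Two bonds break, C2-C6 and C10-O5. Carbon dioxide leaves, and a benzene ring remains. The varied group therefore sits directly on a reacting atom, at one end of a breaking bond.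

From the structures one would expect both groups to pull electrons away from C2. The forecaster reasoned that chlorine could also give some lone-pair density back to C2. It reasoned that the trifluoromethyl group would withdraw more strongly and more cleanly. It thought the much larger trifluoromethyl group would also make the reactant start high. The forecaster expected that start to ease once C2-C6 stretched and C2 flattened. Both effects should point the same way. The forecaster concluded that the trifluoromethyl member should have the lower barrier. The forecaster also guessed a size for the gap.

The level is ωB97M-V/def2-TZVP//B3LYP-D3(BJ)/def2-SVP in the gas phase and the energies are given in electronic energy, unless something else is named; a barrier is counted from the reactant at its lowest located minimum. The blind forecast that the trifluoromethyl member would have the lower barrier does not hold: the barrier in electronic energy above the reactant at its lowest located minimum at ωB97M-V/def2-TZVP//B3LYP-D3(BJ)/def2-SVP in the gas phase for the trifluoromethyl member, 21.0 kcal/mol, is higher than that for the chloro member, 19.8 kcal/mol. On the size of the gap, the blind forecast of 1.5 kcal/mol for the gap by which the trifluoromethyl member would lie below the other, both barriers taken in electronic energy above the reactant at its lowest located minimum at ωB97M-V/def2-TZVP//B3LYP-D3(BJ)/def2-SVP in the gas phase, came out 2.7 kcal/mol too large.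

I put the two members side by side. In the calculation, the barrier in electronic energy above the reactant at its lowest located minimum at ωB97M-V/def2-TZVP//B3LYP-D3(BJ)/def2-SVP in the gas phase of the trifluoromethyl member lies 1.2 kcal/mol above that of the chloro member.

Now I go to the transition states. Charges are IAO charges and bond orders are Wiberg bond orders in the IAO basis, at B3LYP-D3(BJ)/def2-SVP. I start at C2, where the group stands. The charge on C2 at the transition state of the trifluoromethyl member, -0.10 e, is more negative than that at the transition state of the chloro member, -0.05 e.

Next I ask about C2-C6, the bond at that atom, and then about C10-O5, the other breaking bond. The charges on C10, O5 and C6 belong to the same question. The two members are about the same in the share of its change in bond order that C2-C6 has made, the share of its change in bond order that C10-O5 has made, the charge on C10, the charge on O5 and the charge on C6, all at the transition state.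

I stay with the trifluoromethyl member and set its two breaking bonds against each other. At the transition state of the trifluoromethyl member, C10-O5 is further along than C2-C6.

Where on the path do these structures stand? The transition state is central in both members.

Where does the step end? The reaction energy in electronic energy between the separate, relaxed molecules of the two sides at ωB97M-V/def2-TZVP//B3LYP-D3(BJ)/def2-SVP in the gas phase for the chloro member, -44.4 kcal/mol, is lower than that for the trifluoromethyl member, -43.0 kcal/mol.

One check remains, on the energies of the geometry's own method. The barrier in electronic energy above the reactant at its lowest located minimum at B3LYP-D3(BJ)/def2-SVP in the gas phase for the chloro member, 15.1 kcal/mol, is lower than that for the trifluoromethyl member, 16.3 kcal/mol.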